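What does the step `[CH:2]#[N+:3][NH-:4].C[C:8](C)=[CH:1]C#N>>C[C:8]1(C)[NH:4][N:3]=[CH:2][C@H:1]1C#N` do to its bonds, and where does its barrier stand in its class? In `[CH:2]#[N+:3][NH-:4]`, C2 bears one hydrogen and N4 bears one hydrogen, with the positive formal charge on N3 and the negative one on N4; in `C[C:8](C)=[CH:1]C#N`, C8 bears two methyl groups and C1 bears a hydrogen and a cyano group. The step drawn here, read from left to right, is a 1,3-dipolar cycloaddition of a nitrile imine to an alkene. Two bonds form: C2-C1 joins the cyano-bearing carbon to the carbon end of the nitrile imine, and N4-C8 joins its nitrogen end to the dimethyl-bearing carbon. C1-C8 drops to a single bond. C2-N3, a triple bond in `[CH:2]#[N+:3][NH-:4]`, is a double bond in `C[C:8]1(C)[NH:4][N:3]=[CH:2][C@H:1]1C#N`, whose five-membered ring holds C1, C2, N3, N4 and C8 and carries no formal charge. C1 is drawn there as a stereocentre. The geometries are those optimised in the gas phase, and a solvent model enters by single-point energies on them; barriers are told in electronic energy, at B3LYP-D3(BJ)/def2-SVP; the zero of every barrier is the separated molecules. From the gas phase to a conductor-like polarizable continuum model of toluene this step's barrier goes from 5.4 kcal/mol to 6.5 kcal/mol, a shift of +1.1 kcal/mol with the change of medium. Among the steps counted for the class, 217 in all, the shift of the barrier has +1.2 kcal/mol as its median and +0.8 kcal/mol to +1.7 kcal/mol as the span of eight in ten; this step, itself counted, lies within that span. Turning to a further step of this class, the class's rule gives that step's barrier in the conductor-like model of toluene as the one in the gas phase plus 1.2 kcal/mol, the margin being 0.5 kcal/mol, the span's greatest distance from the median; the margin tells how well the one medium's barrier can stand in for the other's, nothing on the continuum model's accuracy. This step's barrier by the rule is 5.4 kcal/mol plus 1.2 kcal/mol, which is 6.6 kcal/mol, and the calculation in the conductor-like model of toluene has 6.5 kcal/mol, a distance of 0.1 kcal/mol, inside the margin; without the 1.2 kcal/mol of the rule the gap is 1.1 kcal/mol.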